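`[H]/N=C\C(O)(O)[C-:9]=[NH2+:1].[H][H]`

Notes to self on the dihydrogen addition. The reacting atoms form a ring of three: C9, Ha and Hb. That is all the ring there is, one carbon and the two hydrogens of the incoming molecule.

Structures as drawn. The carbon partner is `[H]/N=C\C(O)(O)[C-:9]=[NH2+:1]`. C9 carries a formal negative charge, is drawn with a double bond to N1, and N1 carries the formal positive charge. On its other side C9 is attached to the carbon that bears two hydroxyl groups, and that carbon goes on to the imine end. The other partner is `[H][H]`. The product is `[H]/N=C\C(O)(O)[CH2:9][NH2:1]`, where C9 has become a methylene carbon and N1 a plain amino nitrogen, with the formal charges gone.

Bookkeeping of the bonds. C9-Ha forms. C9-Hb forms. Ha-Hb breaks. C9-N1 drops to a single bond. The diol carbon and the imine end are drawn the same on both sides of the arrow.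

Questions to carry along the path. How high is the climb? Where on the path does the transition state lie? Do the changing bonds move in one stage or in several? How do the two hydrogens stand relative to C9 at each point I look at?

Conventions, stated once: the level is B3LYP-D3(BJ)/def2-SVP in the gas phase and the energies are given in electronic energy, unless something else is named; a barrier is counted from the complex of the two partners; the bond orders are of Wiberg's kind, in the IAO basis.

Start near the reactant end and look at the two distances from C9 to the hydrogens and at the hydrogen-hydrogen bond: at 27% of the stretch of the path in which the bonds change the electronic energy at B3LYP-D3(BJ)/def2-SVP in the gas phase is 7.3 kcal/mol above the complex of the two partners, with C9-Ha at 1.71 Å (bond order 0.16), C9-Hb at 2.34 Å (0.12), Ha-Hb at 0.81 Å (0.82).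

Next thing to look at is the top of the profile. On its location, the transition state lies at 60% of the stretch of the path in which the bonds change. The three ring bonds there: at 60% of the stretch of the path in which the bonds change the electronic energy at B3LYP-D3(BJ)/def2-SVP in the gas phase is 15.1 kcal/mol above the complex of the two partners, with C9-Ha at 1.27 Å (bond order 0.55), C9-Hb at 1.85 Å (0.42), Ha-Hb at 0.97 Å (0.39). As a verdict on its character, judged by how far the bond changes have come, the transition state is central. For the breaking bond against one of the forming ones, Ha-Hb and C9-Ha are about equally far along at the transition state.

On the question of stages, along the path the bonds change in one stage. The halfway marks of the individual bonds, for my own reference: Ha-Hb reaches half of its change at 54% of the stretch of the path in which the bonds change; C9-Ha reaches half of its change at 55% of that stretch; C9-Hb reaches half of its change at 63% of that stretch.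

Now the height. The path's own level has a barrier of 15.1 kcal/mol in electronic energy above the complex of the two partners at B3LYP-D3(BJ)/def2-SVP in the gas phase. The single point on the same geometry comes out as a barrier of 20.7 kcal/mol in electronic energy above the complex of the two partners at ωB97M-V/def2-TZVP//B3LYP-D3(BJ)/def2-SVP in the gas phase.

Finally the product end, where the thing to check is what remains between Ha and Hb and how each of them sits on C9: at 94% of the stretch of the path in which the bonds change the electronic energy at B3LYP-D3(BJ)/def2-SVP in the gas phase is 15.9 kcal/mol below the complex of the two partners, with C9-Ha at 1.10 Å (bond order 0.91), C9-Hb at 1.48 Å (0.78), Ha-Hb at 1.47 Å (0.02).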